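A: The bonds at stake in `CO[B:5](OC)[CH2:3][C:7](c1cccc(F)c1)=[O:4]>>CO[B:5](OC)[O:4][C:7](c1cccc(F)c1)=[CH2:3]` are B5-O4, which forms, and B5-C3, which breaks. C3-C7 rises to a double bond and C7-O4 drops to a single bond. B5 carries two methoxy groups on both sides, and C7 carries the fluorophenyl ring.
B: What is the step called?
A: The step drawn here, read from left to right, is a 1,3-shift of boron from carbon to oxygen in an alpha-boryl ketone.
B: Where do the structures come from?
A: The saddle point and the minima on both sides were optimised at B3LYP-D3(BJ)/def2-SVP. Every other level here is a single point on those structures.
B: Then the open questions are these. How high is the barrier for moving boron from C3 to O4? What does the reaction energy come to? And how far do both numbers differ from level to level?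
A: Begin with the level of the optimisation. The setting, unless another is named: electronic energy, B3LYP-D3(BJ)/def2-SVP, the gas phase, with a barrier measured from the reactant at its lowest located minimum. For this step the calculation finds a barrier that comes to 27.9 kcal/mol above the reactant at its lowest located minimum, in electronic energy at B3LYP-D3(BJ)/def2-SVP in the gas phase. The step also has a -9.6 kcal/mol reaction energy between the reactant and the product, each at its lowest located minimum, in electronic energy at B3LYP-D3(BJ)/def2-SVP in the gas phase.
B: Now strip the dispersion term. What does B3LYP/def2-SVP say?
A: That single point brings a barrier that comes to 27.4 kcal/mol above the reactant at its lowest located minimum, in electronic energy at B3LYP/def2-SVP//B3LYP-D3(BJ)/def2-SVP in the gas phase. Alongside it stands a -10.2 kcal/mol reaction energy between the reactant and the product, each at its lowest located minimum, in electronic energy at B3LYP/def2-SVP//B3LYP-D3(BJ)/def2-SVP in the gas phase. At B3LYP-D3(BJ)/def2-SVP, in electronic energy, the D3(BJ) dispersion term moves the barrier, counted from the reactant at its lowest located minimum, by 0.5 kcal/mol: the two values count as about the same.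
B: Back to the dispersion term, and on to another basis set. What comes out at B3LYP-D3(BJ)/def2-TZVP?
A: This single point carries a barrier that comes to 28.5 kcal/mol above the reactant at its lowest located minimum, in electronic energy at B3LYP-D3(BJ)/def2-TZVP//B3LYP-D3(BJ)/def2-SVP in the gas phase. It also carries a -10.0 kcal/mol reaction energy between the reactant and the product, each at its lowest located minimum, in electronic energy at B3LYP-D3(BJ)/def2-TZVP//B3LYP-D3(BJ)/def2-SVP in the gas phase. With B3LYP-D3(BJ)/def2-SVP as the reference, B3LYP-D3(BJ)/def2-TZVP//B3LYP-D3(BJ)/def2-SVP moves the barrier, counted from the reactant at its lowest located minimum, by no more than 0.6 kcal/mol, in electronic energy in the gas phase: the two values count as about the same.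
B: And B3LYP/6-31G(d), with the dispersion term left out again?
A: Here the barrier entry is a barrier that comes to 28.0 kcal/mol above the reactant at its lowest located minimum, in electronic energy at B3LYP/6-31G(d)//B3LYP-D3(BJ)/def2-SVP in the gas phase. Beside it comes a -9.0 kcal/mol reaction energy between the reactant and the product, each at its lowest located minimum, in electronic energy at B3LYP/6-31G(d)//B3LYP-D3(BJ)/def2-SVP in the gas phase. With B3LYP-D3(BJ)/def2-SVP as the reference, B3LYP/6-31G(d)//B3LYP-D3(BJ)/def2-SVP moves the barrier, counted from the reactant at its lowest located minimum, by no more than 0.1 kcal/mol, in electronic energy in the gas phase: the two values count as about the same.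
B: One functional remains, in two basis sets. Start with ωB97X-D/def2-SVP.
A: The calculation returns a barrier that comes to 27.6 kcal/mol above the reactant at its lowest located minimum, in electronic energy at ωB97X-D/def2-SVP//B3LYP-D3(BJ)/def2-SVP in the gas phase. With it goes a -7.5 kcal/mol reaction energy between the reactant and the product, each at its lowest located minimum, in electronic energy at ωB97X-D/def2-SVP//B3LYP-D3(BJ)/def2-SVP in the gas phase. With B3LYP-D3(BJ)/def2-SVP as the reference, ωB97X-D/def2-SVP//B3LYP-D3(BJ)/def2-SVP moves the barrier, counted from the reactant at its lowest located minimum, by no more than 0.3 kcal/mol, in electronic energy in the gas phase: the two values count as about the same.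
B: And ωB97X-D/6-311+G(d,p)?
A: There the step has a barrier that comes to 29.6 kcal/mol above the reactant at its lowest located minimum, in electronic energy at ωB97X-D/6-311+G(d,p)//B3LYP-D3(BJ)/def2-SVP in the gas phase. Its two ends stand at a -6.0 kcal/mol reaction energy between the reactant and the product, each at its lowest located minimum, in electronic energy at ωB97X-D/6-311+G(d,p)//B3LYP-D3(BJ)/def2-SVP in the gas phase. With B3LYP-D3(BJ)/def2-SVP as the reference, ωB97X-D/6-311+G(d,p)//B3LYP-D3(BJ)/def2-SVP gives a barrier, counted from the reactant at its lowest located minimum, that is 1.7 kcal/mol higher, in electronic energy in the gas phase.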